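Let us stand at the board and read what is drawn. On the left we have `C=C/[CH:6]=[N+:3](/C)[O-:8]`. C6 carries a hydrogen and a vinyl group and is doubly bonded to N3; N3 carries a methyl group and O8, with a formal positive charge on N3 and a formal negative charge on O8. Next to it we write `C[C:7]#[C:5]C=O`. C5 and C7 are the two ends of a triple bond: C7 carries a methyl group, C5 carries a formyl group, and neither carries a hydrogen. On the right stands `C=C[C@@H:6]1[N:3](C)[O:8][C:7](C)=[C:5]1C=O`.

Reading across, we see C6 joined to the carbon with the formyl group and O8 joined to the carbon with the methyl group. N3 stands between C6 and O8, so these three atoms make a chain, and its two ends take up the two ends of the triple bond. Two bonds form, C6-C5 and O8-C7, and the drawing on the right has a ring of five atoms with no formal charges left. The bond C6-N3 drops to a single bond. C5-C7, drawn triple on the left, is drawn double on the right. The vinyl group, the formyl group and both methyl groups are drawn unchanged. C6 now has four different neighbours: a hydrogen, the vinyl group, N3 and C5.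

The step drawn here, read from left to right, is a 1,3-dipolar cycloaddition of a nitrone to an alkyne.

We fix our terms on the board. Energies are given in electronic energy at B3LYP-D3(BJ)/def2-SVP in the gas phase and a barrier is counted from the complex of the two partners, unless something else is named. By bond order is meant the Wiberg bond order in the IAO basis, by charge the IAO charge.

The two pairs to watch are C6 with C5 and O8 with C7. At 1% of the stretch of the path in which the bonds change, the electronic energy at B3LYP-D3(BJ)/def2-SVP in the gas phase is 7.4 kcal/mol above the complex of the two partners, with C6-C5 at 2.83 Å (bond order 0.03), O8-C7 at 2.40 Å (0.08).

The path has a single stage.

Where does the transition state lie? The transition state lies at 35% of the stretch of the path in which the bonds change. How far have the bond changes come there? Judged by how far the bond changes have come at the transition state, 34% on average (under 40% early, over 60% late), the transition state is early; the per cent of the stretch says where it lies on the way, which is another measure. And how high does it stand? In the calculation, the climb comes out as a barrier of 17.9 kcal/mol at B3LYP-D3(BJ)/def2-SVP in the gas phase, in electronic energy, above the complex of the two partners. Beside it the computed value is a barrier of 17.5 kcal/mol at ωB97M-V/def2-TZVP//B3LYP-D3(BJ)/def2-SVP in the gas phase, in electronic energy, above the complex of the two partners.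

Beyond the transition state we look again at C6 with C5 and O8 with C7. At 75% of the stretch of the path in which the bonds change, the electronic energy at B3LYP-D3(BJ)/def2-SVP in the gas phase is 15.9 kcal/mol below the complex of the two partners, with C6-C5 at 1.63 Å (bond order 0.88), O8-C7 at 1.40 Å (1.00). The point at 75% of that stretch is not the path's end: its energy stands 22.8 kcal/mol above the minimum at the product end of the path. The calculation gives a reaction energy of -38.7 kcal/mol at B3LYP-D3(BJ)/def2-SVP in the gas phase, in electronic energy, between the minima at the two ends of the path.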